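A: Look at the groups on the reacting atoms in `CC/[N:8]=[C:4](\C)[O:9][C:7](=O)CC(=O)OC>>CC[N:8]([C:4](C)=[O:9])[C:7](=O)CC(=O)OC`. N8 carries an ethyl group and C4 carries a methyl group. O9 links C4 to C7, an acyl carbon whose chain runs through a methylene to a methyl ester group.

B: Which bonds change?

A: N8-C7 forms and O9-C7 breaks, while C4-O9 rises to a double bond and C4-N8 drops to a single bond. In the product, N8 holds the ethyl group and two acyl groups. The step drawn here, read from left to right, is a Mumm rearrangement.

B: What would one expect from the structures alone?

A: The forecaster pictured N8 adding to C7 while O9 departs. The forecaster judged that N8 would be a weak nucleophile. The forecaster expected that motion to be costly without a proton shuttle or solvent. For the energy of the step, the forecaster argued that the new carbonyl would bring the stronger pi bond. The forecaster reasoned that the lone pair on N8 would gain more from two carbonyls than from the delocalisation in the reactant. Both effects should make the step clearly downhill.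

B: How high is the climb, then?

A: The level is ωB97M-V/def2-TZVP//B3LYP-D3(BJ)/def2-SVP in the gas phase, the energies are given in electronic energy and a barrier is counted from the reactant at its lowest located minimum, unless something else is named. The calculation finds a barrier of 16.8 kcal/mol in electronic energy above the reactant at its lowest located minimum at ωB97M-V/def2-TZVP//B3LYP-D3(BJ)/def2-SVP in the gas phase. On the height, the blind forecast of 33.0 kcal/mol for the barrier in electronic energy above the reactant at its lowest located minimum at ωB97M-V/def2-TZVP//B3LYP-D3(BJ)/def2-SVP in the gas phase proved 16.2 kcal/mol too high.

B: What if the count starts from the minimum at the reactant end of the path?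

A: That zero yields a barrier of 16.8 kcal/mol in electronic energy above the minimum at the reactant end of the path at ωB97M-V/def2-TZVP//B3LYP-D3(BJ)/def2-SVP in the gas phase.

B: And on the same geometries, with other levels?

A: With the saddle point and the minima on both sides kept as optimised at B3LYP-D3(BJ)/def2-SVP, the barrier in electronic energy above the reactant at its lowest located minimum in the gas phase comes to 16.5 kcal/mol at B3LYP-D3(BJ)/def2-SVP, 16.3 kcal/mol at B3LYP-D3(BJ)/def2-TZVP, 19.7 kcal/mol at M06-2X/6-31G(d), 14.8 kcal/mol at PBE0-D3(BJ)/def2-TZVP and 16.8 kcal/mol at ωB97M-V/def2-TZVP.

B: Take them one at a time against the level of the geometry.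

A: Start with the basis set: set against B3LYP-D3(BJ)/def2-SVP, B3LYP-D3(BJ)/def2-TZVP//B3LYP-D3(BJ)/def2-SVP moves the barrier, counted from the reactant at its lowest located minimum, by 0.2 kcal/mol: the two values count as about the same; both barriers are in electronic energy in the gas phase. Next, set against B3LYP-D3(BJ)/def2-SVP, M06-2X/6-31G(d)//B3LYP-D3(BJ)/def2-SVP raises the barrier, counted from the reactant at its lowest located minimum, by 3.2 kcal/mol; both barriers are in electronic energy in the gas phase. The remaining comparison is this one: set against B3LYP-D3(BJ)/def2-SVP, PBE0-D3(BJ)/def2-TZVP//B3LYP-D3(BJ)/def2-SVP lowers the barrier, counted from the reactant at its lowest located minimum, by 1.7 kcal/mol; both barriers are in electronic energy in the gas phase.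

B: And the continuum media?

A: There are three to go through. To begin with, going from the gas phase to a conductor-like polarizable continuum model of acetonitrile at B3LYP-D3(BJ)/def2-SVP, in electronic energy, lowers the barrier, counted from the reactant at its lowest located minimum, by 1.9 kcal/mol. With the second model, going from the gas phase to the SMD (solvation model based on density) continuum model of acetonitrile at B3LYP-D3(BJ)/def2-SVP, in electronic energy, lowers the barrier, counted from the reactant at its lowest located minimum, by 2.1 kcal/mol. In the third case, going from the gas phase to the SMD (solvation model based on density) continuum model of toluene at B3LYP-D3(BJ)/def2-SVP, in electronic energy, lowers the barrier, counted from the reactant at its lowest located minimum, by 1.4 kcal/mol.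

B: Where does the step lead?

A: The path closes with a reaction energy of -20.1 kcal/mol in electronic energy between the minima at the two ends of the path at ωB97M-V/def2-TZVP//B3LYP-D3(BJ)/def2-SVP in the gas phase. The two isomers show a reaction energy of -20.1 kcal/mol in electronic energy between the reactant and the product, each at its lowest located minimum at ωB97M-V/def2-TZVP//B3LYP-D3(BJ)/def2-SVP in the gas phase. The geometry's own level gives a reaction energy of -20.9 kcal/mol in electronic energy between the minima at the two ends of the path at B3LYP-D3(BJ)/def2-SVP in the gas phase. The blind forecast of -12.0 kcal/mol for the reaction energy in electronic energy between the reactant and the product, each at its lowest located minimum at ωB97M-V/def2-TZVP//B3LYP-D3(BJ)/def2-SVP in the gas phase proved 8.1 kcal/mol too high.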